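How far along its path does the saddle point of this ring closure lie, and does this step go with the other steps of its class?

Let us take it slowly and begin with the step as drawn: `CO/[CH:7]=[CH:5]/COC/[CH:1]=[CH:3]/[CH:6]=[CH2:8]>>CO[C@@H:7]1[CH2:8][CH:6]=[CH:3][C@@H:1]2COC[C@H:5]21`. Look at what each reacting carbon carries. C7 bears a methoxy group and one hydrogen. C5, its partner across a double bond, bears one hydrogen and a methylene group. That methylene is bonded to an ether oxygen, and a second methylene joins the oxygen to C1. C1 bears one hydrogen and that second methylene. C3 and C6 bear one hydrogen each, and C8 is a methylene end with two hydrogens. The ether oxygen sits on no reacting carbon: it stands two bonds from C5 and two bonds from C1. Of the groups on the reacting carbons, the methoxy group on C7 is the one that belongs to neither the chain of C1, C3, C6 and C8 nor the link between C1 and C5.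

So the reactant, `[CH2:8]=[CH:6]/[CH:3]=[CH:1]/COC/[CH:5]=[CH:7]/OC`, is one open-chain molecule. You can find a diene in it, with double bonds between C1 and C3 and between C6 and C8, and a further double bond between C7 and C5. Three atoms link the two parts: methylene, oxygen, methylene.

As drawn, from left to right, this step is an intramolecular Diels-Alder reaction.

Now let us go through the bonds one at a time, as you would with a pencil. Two bonds form. C8-C7 is a new bond, and it joins the methylene end of the diene to the carbon with the methoxy group. C1-C5 is also a new bond, and it joins the other end of the diene to the carbon that carries the link. C6-C3 rises to a double bond. C8-C6 drops to a single bond. C3-C1 drops to a single bond. C7-C5 drops to a single bond.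

The product is `CO[C@@H:7]1[CH2:8][CH:6]=[CH:3][C@@H:1]2COC[C@H:5]21`. It has a six-membered carbon ring with one double bond, fused to a five-membered ring that holds the ether oxygen. C1 and C5 are the two carbons shared by these rings, and each keeps one hydrogen. C7 keeps its methoxy group, and C8 keeps its two hydrogens.

How far a bond has come means the share that it has made of its change in Wiberg bond order between the path's two ends; energies are electronic, at B3LYP-D3(BJ)/def2-SVP, in the gas phase, counted from the minimum at the reactant end of the path. The barrier comes to 25.6 kcal/mol, the reaction energy to -30.5 kcal/mol. The saddle point has C8-C7 at 2.34 Å (bond order 0.33) and C1-C5 at 2.13 Å (bond order 0.40). The 166 steps of its class, computed alike, have a median of 35% for how far the two forming bonds have come at the saddle point, and eight of ten lie between 33% and 38%; here it is 37% on the mean: this step lies at the upper edge of that span, within a point of its end. Halved at the median of their reaction energies, -36.3 kcal/mol, these steps show a median of 34% at the saddle points of the more downhill half and of 37% in the other half: in this class the bonds have come less far at the saddle points of the more downhill steps; this step is of the less downhill half. Three classes, computed alike and ordered by their median reaction energies, each with that median and, behind it, the median of how far the bonds have come at its saddle points: this step's class, 166 steps: -36.3 kcal/mol, 35%; a [2+2] cycloaddition of two ketenes to a 4-alkylidene beta-lactone (the diketene type), 251 steps: -30.8 kcal/mol, 33%; a loss of carbon monoxide from a furan-2,3-dione to an alpha-oxoketene, 158 steps: +18.8 kcal/mol, 69%. On a next step of this step's class allow for 3 points to either side of the class's median: eight of ten or more of its steps lie within that; less far the more downhill that next step is.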